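`Cl[C:6]([CH:3]=[CH2:9])=[CH2:7].CO/[CH:4]=[CH:8]/C=O`

What does one group on C4 do to this ring closure? You can start from the drawings, before any calculation. The diene is `C=CC(=C)Cl` in both reactions. The methoxy member pairs it with `CO/[CH:4]=[CH:8]/C=O`, and the trifluoromethyl member pairs it with `O=C/[CH:8]=[CH:4]/C(F)(F)F`. Each partner has an aldehyde group on C8, and only the group on C4 differs. Written out with labels, the methoxy member is `Cl[C:6]([CH:3]=[CH2:9])=[CH2:7].CO/[CH:4]=[CH:8]/C=O>>CO[C@@H:4]1[CH2:7][C:6](Cl)=[CH:3][CH2:9][C@H:8]1C=O` and the trifluoromethyl member is `Cl[C:6]([CH:3]=[CH2:9])=[CH2:7].O=C/[CH:8]=[CH:4]/C(F)(F)F>>O=C[C@@H:8]1[CH2:9][CH:3]=[C:6](Cl)[CH2:7][C@H:4]1C(F)(F)F`.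

Which bonds change? Two bonds form, C9-C8 and C7-C4, and a ring of six atoms closes. C3-C6 rises to a double bond, while C9-C3, C6-C7 and C8-C4 each drop to a single bond. So where does the varied group sit? It sits on a reacting atom: C4 gains a bond. That leaves you three open questions. How high is the barrier with each group? What happens to each new bond at the transition state? Where does the step end?

Take the energies now. Unless something else is named, an energy here is an electronic energy at ωB97M-V/def2-TZVP on geometries from B3LYP-D3(BJ)/def2-SVP in the gas phase, and a barrier is counted from the separated molecules. Each member's transition state is the endo one; the exo paths are not compared here. How high is the barrier, then? In the calculation, going from the trifluoromethyl member to the methoxy member raises the barrier in electronic energy above the separated molecules at ωB97M-V/def2-TZVP//B3LYP-D3(BJ)/def2-SVP in the gas phase by 10.4 kcal/mol, from 14.5 kcal/mol to 24.9 kcal/mol.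

Now look inside the two transition states. By bond order is meant the Wiberg bond order in the IAO basis, at B3LYP-D3(BJ)/def2-SVP. Begin with C7-C4, the new bond at the atom that carries the group. How far has it come? The share of its change in bond order that C7-C4 has made at the transition state of the methoxy member, 51%, is larger than that at the transition state of the trifluoromethyl member, 42%. And what about C9-C8, the new bond at the atom with the aldehyde group? The two members are about the same in the share of its change in bond order that C9-C8 has made and the synchronicity, all at the transition state. Which of the two bonds has come further within each member? At the transition state of the methoxy member, C7-C4 is further along than C9-C8, and at the transition state of the trifluoromethyl member, C9-C8 is less advanced than C7-C4. What do you get if you take both new bonds at once? The mean share of their change in bond order that the two forming bonds have made at the transition state of the methoxy member, 39%, is larger than that at the transition state of the trifluoromethyl member, 32%. Where on the path do these structures stand? The transition state is early in both members.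

Where does the step end? The calculation has it that the reaction energy in electronic energy between the separate, relaxed molecules of the two sides at ωB97M-V/def2-TZVP//B3LYP-D3(BJ)/def2-SVP in the gas phase for the trifluoromethyl member, -50.6 kcal/mol, is lower than that for the methoxy member, -38.9 kcal/mol.

One more look at the barrier, this time at the level used for the geometries: the barrier in electronic energy above the separated molecules at B3LYP-D3(BJ)/def2-SVP in the gas phase for the methoxy member, 18.3 kcal/mol, is higher than that for the trifluoromethyl member, 6.8 kcal/mol.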